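The forecaster saw the drawn structures, the list of bonds that change, the method and the medium. It saw no energy, no length and no frequency. Everything it said had to come from `CC1O[CH2:5][CH2:8][O:3]1` on one side and `C[C@H](O[CH3:5])[O+:3]=[CH-:8]` on the other.

What do the structures show? The reactant is a five-membered ring with two oxygen atoms and a methyl group on the carbon between them. C8 and C5 are the two neighbouring ring methylenes, and C8 is bonded to O3. In the step C8-C5 breaks, C8-H8 breaks and C5-H8 forms. The ring is opened, C5 ends as a methyl group on oxygen, and C8 is left with one hydrogen and O3 as its only partners, drawn with a negative formal charge next to a positive one on O3.

How high should the barrier be? The forecaster reasoned that the reverse step would be the insertion of a divalent carbon into a bond between carbon and hydrogen. It expected that reverse step to need almost no activation. The forward barrier should then be the cost of the reaction plus a small hump. The forecaster judged that cost to be large, since two sigma bonds would be given up and only one would come back. It thought that the lone pair of O3 would steady the divalent carbon, but that this help would not repay the loss.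

What should the saddle point look like? The forecaster argued that a step so costly should have a transition state like its product. It expected C8-C5 to be stretched to the point of being essentially gone. It pictured H8 well on its way to C5, while the old bond to C8 would be lengthened yet still within reach.

Now the geometry. At the saddle point H8, C8 and C5 form a three-membered ring, with O3 outside it. The carbon-carbon bond starts with C8-C5 at 1.54 Å at the reactant end of the path, and the optimised saddle point has C8-C5 at 2.26 Å at the transition state. On this distance, the forecast of 2.15 Å for C8-C5 came out 0.11 Å too short, which counts as a hit.

Next the bond that gives up the hydrogen. It begins with C8-H8 at 1.10 Å at the reactant end of the path and is found with C8-H8 at 1.29 Å at the transition state. The forecast of 1.35 Å for C8-H8 came out 0.06 Å too long, which counts as a hit. On the two sides of the hydrogen, C8-H8 at the transition state, 1.29 Å, is shorter than C5-H8, 1.35 Å.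

Which motion carries the system over the top? The saddle point has a single imaginary frequency of 957i cm-1. In that mode, of the stretching of the three forming and breaking bonds in the imaginary mode, C5-H8 makes up 66%, and of the stretching of the three forming and breaking bonds in the imaginary mode, C8-C5 makes up 2%.

How far have the bonds come? A word on terms: by bond order is meant the Wiberg bond order in the IAO basis, by charge the IAO charge, at B3LYP-D3(BJ)/def2-SVP. For the breaking ring bond, C8-C5 stands at 58% of its change in bond order at the transition state. For the hydrogen, C8-H8 stands at 45% of its change in bond order, and C5-H8 stands at 44% of its change in bond order. Over the set, on average the three forming and breaking bonds stand at 49% of their change in bond order, and the calculation adds a synchronicity of 0.91 at the transition state. As to where the saddle point lies on the path, the blind forecast that the transition state would be late does not hold: the saddle point is central.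

What remains is the energy. The convention is this: what follows is electronic energy at ωB97M-V/def2-TZVP on geometries from B3LYP-D3(BJ)/def2-SVP in the gas phase wherever nothing else is named, with each barrier counted from the minimum at the reactant end of the path. The two ends of the path are separated by a 67.0 kcal/mol reaction energy in electronic energy between the minima at the two ends of the path at ωB97M-V/def2-TZVP//B3LYP-D3(BJ)/def2-SVP in the gas phase. The climb to the saddle point comes out as a barrier of 83.6 kcal/mol in electronic energy above the minimum at the reactant end of the path at ωB97M-V/def2-TZVP//B3LYP-D3(BJ)/def2-SVP in the gas phase. For that height, the blind forecast of 88.0 kcal/mol for the barrier in electronic energy above the minimum at the reactant end of the path at ωB97M-V/def2-TZVP//B3LYP-D3(BJ)/def2-SVP in the gas phase came out 4.4 kcal/mol too high. At this level, the gap between the barrier and the reaction energy shows that the reverse step needs more activation than the forecaster expected.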